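How high is the barrier for this step, and what can we read from the drawing before we look at any energy? We put the whole step on the board: `[CuH:3]<-1<-2(<-[CH2:4]=[CH:2]1CCCc1c(OC)nccn1)<-[P](CC[P]2(C(C)C)C(C)C)(C(C)C)C(C)C>>[Cu:3]<-1(<-[P](CC[P]1(C(C)C)C(C)C)(C(C)C)C(C)C)[CH2:4][CH2:2]CCCc1nccnc1OC`. In kind, the step is an insertion of an alkene into a copper-hydrogen bond that leaves copper on the end carbon. We begin at the metal. In the starting complex Cu3 holds bis(diisopropylphosphino)ethane, and both phosphorus atoms sit on it, closing a five-membered chelate ring. Cu3 also holds H3 directly and grips the alkene C2-C4 side-on. C4 is a bare methylene terminus, while C2 carries a saturated chain that ends in a six-membered aromatic ring with two nitrogens and a methoxy group. In the final drawing, Cu3 keeps its chelate and holds the alkyl chain through C4 alone, and the aromatic ring stands unchanged at the far end of that chain. In the drawing C2-H3 forms, and Cu3-H3 and Cu3-C2 break.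

Both geometries and energies were obtained with OrbMol v2, a neural network potential; it was trained to reproduce ωB97M-V/def2-TZVPD, and a small network, taught at that level on copper hydride insertions that leave copper on the inner carbon and on like steps at other metals, but on none that leave copper on the end carbon, corrected both geometries and energies.

The drawing leaves us some questions, and we take them in turn. Which way round does the alkene add to the copper hydride? The drawing set the direction of addition, the calculation did not find it, and the direction that puts Cu3 on C2 is not told here. Does the hydride have another target on this molecule? Whether the hydride would take another group of the molecule first was not examined. Which spin state do we assign to the copper complex? The complex was treated as a singlet throughout.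

Now we follow the geometry, starting with the atoms around the metal. At the start Cu3-H3 is 1.60 Å, at the saddle point 1.62 Å, and at the start Cu3-C2 is 2.15 Å, at the transition state 2.10 Å. Next we turn to the alkene and the incoming hydrogen. At the start C2-C4 is 1.36 Å, at the transition state 1.42 Å, and C2-H3 stands at 1.67 Å at the transition state. No bond lengths are quoted for the end, as too few were checked.

The scale is gas-phase electronic energy, from the starting minimum.

We can now answer our opening question: the step has an activation barrier of 9.0 kcal/mol.

A single starting conformer underlies the barrier.

Counted from the start, the final form is 14.3 kcal/mol lower, and the final form faces a barrier that comes to 23.3 kcal/mol for the way back. Electronic energies hold no zero-point energy, and a hydrogen moves in this step.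

Only this step of the cycle was calculated.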